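Student: When someone quotes "the barrier" for this rearrangement, which number do they mean?

Tutor: Start with the structures. In `C/[CH:10]=[CH:5]/[CH2:6][O:1][c:8]1cc[c:4](C(F)F)[cH:3][cH:2]1` the ether oxygen O1 sits on ring carbon C8 and carries the methylene C6. C6 is joined to C5, and C5 is double-bonded to C10, which bears a methyl group. C2 is the ring carbon next to C8, and a difluoromethyl group sits on C4. In the step, O1-C6 breaks and C2-C10 forms. C8-O1 rises to a double bond, and so does C6-C5, while C5-C10 drops to a single bond. The product is `C[C@H:10]([CH:5]=[CH2:6])[C@@H:2]1[C:8](=[O:1])C=C[C:4](C(F)F)=[CH:3]1`. Six of the labelled atoms form the ring of the transition state, which has the boat shape.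

The forecaster reasoned that the methyl group on C10 would hamper the approach to C2 in the boat. It thought the difluoromethyl group would pull electron density from the ring and from O1, so that the climb should grow slightly. The forecaster expected the boat to cost extra over a chair. For the reaction energy, the forecaster judged that the new carbonyl and the new carbon-carbon bond would roughly balance what the ring gives up, and it expected the dienone to end up somewhat below the ether.

Now a convention is needed: energies are given in electronic energy at ωB97M-V/def2-TZVP//B3LYP-D3(BJ)/def2-SVP in the gas phase, unless something else is named, and a barrier is counted from the reactant at its lowest located minimum. For the saddle point the calculation finds a 42.8 kcal/mol barrier in electronic energy above the reactant at its lowest located minimum at ωB97M-V/def2-TZVP//B3LYP-D3(BJ)/def2-SVP in the gas phase. On the climb, the blind forecast of 37.0 kcal/mol for the barrier in electronic energy above the reactant at its lowest located minimum at ωB97M-V/def2-TZVP//B3LYP-D3(BJ)/def2-SVP in the gas phase came out 5.8 kcal/mol too low. Between the two sides lies a reaction energy of 10.7 kcal/mol in electronic energy between the separate, relaxed molecules of the two sides at ωB97M-V/def2-TZVP//B3LYP-D3(BJ)/def2-SVP in the gas phase. The blind forecast of -3.0 kcal/mol for the reaction energy in electronic energy between the separate, relaxed molecules of the two sides at ωB97M-V/def2-TZVP//B3LYP-D3(BJ)/def2-SVP in the gas phase came out 13.7 kcal/mol too low.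

The same saddle point can be quoted in other kinds of energy. With the vibrations at rest included, going from electronic energy to electronic energy with zero-point energy at B3LYP-D3(BJ)/def2-SVP in the gas phase lowers the barrier, counted from the reactant at its lowest located minimum, by 2.1 kcal/mol. Next, going from electronic energy to enthalpy at B3LYP-D3(BJ)/def2-SVP in the gas phase lowers the barrier, counted from the reactant at its lowest located minimum, by 2.2 kcal/mol. The free energy of activation is the difference in free energy between the transition state and the reactant, the quantity that enters a rate expression. In the harmonic treatment the molecule has a 41.6 kcal/mol barrier in free energy (harmonic, 1 atm) above the reactant at its lowest located minimum at ωB97M-V/def2-TZVP//B3LYP-D3(BJ)/def2-SVP in the gas phase. Treating the low modes differently leaves a 41.3 kcal/mol barrier in free energy (low modes after Grimme, 1 atm) above the reactant at its lowest located minimum at ωB97M-V/def2-TZVP//B3LYP-D3(BJ)/def2-SVP in the gas phase. Changing the standard state then yields a 41.3 kcal/mol barrier in free energy (low modes after Grimme, 1 M) above the reactant at its lowest located minimum at ωB97M-V/def2-TZVP//B3LYP-D3(BJ)/def2-SVP in the gas phase.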